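The forecaster thought of a dipole at the first look at the structures. It pictured a positive carbon end and a negative nitrogen end.

The reaction as drawn is `O=C1CC[N+:2](=[CH2:9])[N-:5]1.COC[C:7]#[CH:4]>>COC[C:7]1=[CH:4][CH2:9][N:2]2CCC(=O)[N:5]21`. As drawn, from left to right, this step is a 1,3-dipolar cycloaddition of an azomethine imine to an alkyne. Partner A is `[CH2:9]=[N+:2]1CCC(=O)[N-:5]1`, which bears N2, N5 and C9, and partner B is `[CH:4]#[C:7]COC`, which bears C4 and C7.

What can be read off without any calculation? In partner A a five-membered ring holds N2 and N5 side by side, with a carbonyl carbon bonded to N5 and the methylene carbon C9 double-bonded to N2. N2 carries the formal positive charge and N5 the formal negative one. In partner B the triple bond joins C4, which bears hydrogen, to C7, which bears the methoxymethyl group. Two bonds form, C9-C4 and N5-C7. In the product C9-N2 has dropped to a single bond and C4-C7 stands as a double bond.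

What could be foreseen from that alone? The forecaster reasoned that the methoxymethyl group would polarise the triple bond only weakly. It reasoned that the carbonyl would stabilise the dipole and raise the barrier somewhat. The forecaster inferred a barrier from these two features. For the geometry, the forecaster reasoned that C9 would be the reactive end of the dipole and that the terminal carbon C4 would be open to it. It thought that the delocalised nitrogen N5 would be the less reactive end and would reach for the substituted carbon C7, and it expected N5-C7 to be the longer contact. The forecaster judged that a good deal of bonding would be established at the saddle point, and it expected the transition state to sit centrally between reactants and product.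

Now the calculation, one question at a time. What has to be known first is the shape of the path. The path has a single stage, and its saddle point carries a single imaginary frequency of 378i cm-1.

The next question is the height of the climb, and the terms of any energy have to be fixed beforehand: the level is ωB97X-D/def2-TZVP//B3LYP-D3(BJ)/def2-SVP in the gas phase, the energies are given in electronic energy and a barrier is counted from the separated molecules, unless something else is named. What does the climb cost each partner, and what comes back? The 10.9 kcal/mol of electronic energy to distort partner A, the 9.0 kcal/mol of electronic energy to distort partner B and the electronic interaction energy of -17.2 kcal/mol between them add up to the barrier of 2.7 kcal/mol in electronic energy above the separated molecules at B3LYP-D3(BJ)/def2-SVP in the gas phase. Of the two partners, the electronic distortion energy of partner B at B3LYP-D3(BJ)/def2-SVP in the gas phase, 9.0 kcal/mol, is smaller than that of partner A, 10.9 kcal/mol.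

Does a surrounding continuum alter the climb? The barrier, counted from the separated molecules, rises by 1.9 kcal/mol on the way from the gas phase into the SMD (solvation model based on density) continuum model of toluene, at B3LYP-D3(BJ)/def2-SVP, in electronic energy. For a second continuum model, the barrier, counted from the separated molecules, rises by 4.3 kcal/mol on the way from the gas phase into the SMD (solvation model based on density) continuum model of acetonitrile, at B3LYP-D3(BJ)/def2-SVP, in electronic energy.

How firm is the figure from one level to another? The barrier in electronic energy above the separated molecules in the gas phase, always with the saddle point and the minima on both sides as optimised at B3LYP-D3(BJ)/def2-SVP, comes to 2.7 kcal/mol at B3LYP-D3(BJ)/def2-SVP, 9.1 kcal/mol at B3LYP/6-31G(d), 7.1 kcal/mol at B3LYP-D3(BJ)/def2-TZVP and 9.2 kcal/mol at ωB97X-D/def2-TZVP. The blind forecast of 16.0 kcal/mol for the barrier in electronic energy above the separated molecules at ωB97X-D/def2-TZVP//B3LYP-D3(BJ)/def2-SVP in the gas phase proved 6.8 kcal/mol too high.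

What remains at the end of the path? The step comes out with a reaction energy of -60.2 kcal/mol at ωB97X-D/def2-TZVP//B3LYP-D3(BJ)/def2-SVP in the gas phase, in electronic energy, between the separate, relaxed molecules of the two sides.

The orbitals have to be compared next. Partner A contributes the HOMO of partner A at -6.2 eV at B3LYP-D3(BJ)/def2-SVP and the LUMO of partner A at -1.7 eV at B3LYP-D3(BJ)/def2-SVP. Partner B contributes the HOMO of partner B at -7.4 eV at B3LYP-D3(BJ)/def2-SVP and the LUMO of partner B at 0.6 eV at B3LYP-D3(BJ)/def2-SVP. The gap from the HOMO of partner A to the LUMO of partner B at B3LYP-D3(BJ)/def2-SVP, 6.8 eV, is larger than the gap from the HOMO of partner B to the LUMO of partner A at B3LYP-D3(BJ)/def2-SVP, 5.7 eV.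

What does the saddle point look like at the carbon-carbon contact? The saddle point shows C9-C4 measuring 2.14 Å at the transition state. The forecast of 2.20 Å for C9-C4 proved 0.06 Å too long, which counts as a hit. The path closes with C9-C4 measuring 1.51 Å at the product end of the path.

The nitrogen-carbon contact is next. The optimised structure has N5-C7 measuring 2.37 Å at the transition state. The forecast of 2.45 Å for N5-C7 proved 0.08 Å too long, which counts as a hit. This bond ends as N5-C7 measuring 1.40 Å at the product end of the path.

How much bonding stands behind these lengths? A scale comes first: by bond order is meant the Wiberg bond order in the IAO basis, by charge the IAO charge, at B3LYP-D3(BJ)/def2-SVP. The saddle point holds C9-C4 with a bond order of 0.36 at the transition state and N5-C7 with a bond order of 0.22. The bonds already present appear as C9-N2 with a bond order of 1.39 and C4-C7 with a bond order of 2.51.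

What charge does each partner carry there? The calculation has a net charge of 0.01 e on partner A at the transition state and a net charge of -0.01 e on partner B at the transition state.

Which motion does the imaginary mode carry? C9-C4 makes up 78% of the stretching of the two forming bonds in the imaginary mode, and N5-C7 makes up 22% of the stretching of the two forming bonds in the imaginary mode. Along the path C9-C4 changes before N5-C7.

How far along the way to the product does that place the saddle point? C9-C4 has covered 35% of the way to its product bond order at the transition state, and N5-C7 has covered 20% of the way to its product bond order. The two forming bonds have made 28% of their change in bond order on average. The blind forecast that the transition state would be central does not hold: this is an early transition state.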